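The hydrogen member: `C[C@@:2]12CC[C@@H:6]([CH:3]=[N:4]1)[N:7]=[N:1]2>>C[C:2]1=[N:4][CH:3]=[CH:6]CC1.[N:7]#[N:1]`

The ethylthio member: `CCS[C@H]1C[C@@:2]2(C)[N:4]=[CH:3][C@@H:6]1[N:7]=[N:1]2>>CCS[C@H]1C[C:2](C)=[N:4][CH:3]=[CH:6]1.[N:7]#[N:1]`

Taken from left to right as drawn, each of the two reactions is a retro-Diels-Alder loss of dinitrogen from the bridged adduct of an azine and an alkene or allene.

Single change between the two structures: one hydrogen of the hydrogen member is an ethylthio group in the ethylthio member. Now both reactions at once. Left-hand side: one bicyclic molecule with bridgeheads C2 and C6, joined by three two-atom bridges: N1 and N7, double-bonded to each other; N4 and C3, also double-bonded; and two plain ring carbons. Right-hand side: two molecules. One is a six-membered ring made of C2, N4, C3, C6 and those two ring carbons; the other is dinitrogen, made of N1 and N7. C2-N1 and N7-C6 break. No bond joins two atoms that were unbonded on the left; the other differences are bond orders. C2-N4 rises to a double bond, C6-C3 rises to a double bond, and C3-N4 drops to a single bond. N1-N7, double on the left, is triple on the right. Where the group is: on the ring carbon bonded to C6, so next to an atom whose bonds change. On the right-hand side it is on that carbon too, and that carbon is still bonded to C6, now double-bonded to C3.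

A reaction energy is, for both members, the difference between the separate, relaxed molecules of the two sides, left-hand side subtracted from right-hand side; two reaction energies within 1.0 kcal/mol of each other are too close to call; otherwise the more negative one is named as the lower; the structures of reactants and products were optimised once, in the gas phase, and both media use them; the level B3LYP-D3(BJ)/def2-SVP and electronic energy are common to the four reaction energies.

In the gas phase, -31.6 kcal/mol is computed as the reaction energy of the hydrogen member, -34.0 kcal/mol as that of the ethylthio member: a difference of 2.4 kcal/mol, and the ethylthio member lies lower.

In a conductor-like polarizable continuum model of toluene the hydrogen member shows a reaction energy of -30.1 kcal/mol, the ethylthio member one of -32.5 kcal/mol: the ethylthio member is lower in reaction energy by 2.4 kcal/mol.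

Subtracting the hydrogen member's reaction energy from the ethylthio member's gives the energy of a formal exchange: the ethylthio member's reaction forwards, the hydrogen member's backwards.

Putting the conductor-like model of toluene in place of the gas phase shifts the hydrogen member's reaction energy by +1.5 kcal/mol and the ethylthio member's by +1.5 kcal/mol; the difference is -2.4 kcal/mol both times: unchanged to the tenth.

For this class the count runs over 416 pairs, which draw on 385 reactions: by size, reaction energies shift by 1.3 kcal/mol in the median and differences change by 0.2 kcal/mol; eight in ten differences change by no more than 0.4 kcal/mol; of 191 pairs with a lower member in the gas phase, that member is still the lower in the conductor-like model of toluene in 179, the other one in none, and the call is too close in 12; the pairs counted for the class include this pair.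

In the case of one more pair from this class, estimate the difference in the conductor-like model of toluene by the one in the gas phase; eight times out of ten the two lie within 0.4 kcal/mol; of the 191 ranked pairs the ranking survives in 179; one reaction energy alone shifts by 1.3 kcal/mol in the median, at least double the 0.2 kcal/mol of a difference; agreement between the two settings is counted; the accuracy of the continuum model is a separate matter.

The rule holds exactly here: the difference is the same to the tenth at both settings; and the ethylthio member keeps the lower reaction energy from the gas phase to the conductor-like model of toluene.

How often such an estimate holds was counted on some computed cases of the class; for further cases it may hold less often.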